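We stand at the reactant end of the path and put the step on the board: `CC(C)(Cl)[C:6]#[CH:9].C1CO[BH:4]O1>>CC(C)(Cl)/[CH:6]=[CH:9]/[B:4]1OCCO1`. On the left we have two molecules. The first is `[CH:9]#[C:6]C(C)(C)Cl`. Its triple bond runs between C6 and C9. C9 is the terminal carbon and carries one hydrogen of its own. C6 is joined to a carbon that bears a chlorine and two methyl groups. The second molecule is `[BH:4]1OCCO1`, a five-membered ring of one boron, two oxygens and two carbons. The boron of that ring is B4; it is bonded to the two ring oxygens and to H4. On the right stands one molecule, `CC(C)(Cl)/C=C/B1OCCO1`.

Reading across the arrow, we can list what has to change. C9-B4 forms, so the boron ends up on the terminal carbon. C6-H4 forms, so H4 ends up on the neighbouring carbon. B4-H4 breaks. C9-C6 is drawn triple on the left and double on the right. The ring and the chlorine-bearing carbon are drawn alike on both sides. The step drawn here, read from left to right, is a hydroboration of an alkyne by a free monomeric borane, boron and hydrogen adding to one side over four centres. The path runs in one stage.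

Now we walk along the path from this end, and two conventions come with the numbers. Energies are given in electronic energy at B3LYP-D3(BJ)/def2-SVP in the gas phase and a barrier is counted from the complex of the two partners, unless something else is named. Bond orders are Wiberg bond orders in the IAO basis and charges are IAO charges.

We begin with C9-B4, C6-H4 and B4-H4 at the opening of the stretch. 2% into the stretch of the path in which the bonds change, the electronic energy at B3LYP-D3(BJ)/def2-SVP in the gas phase stands at 19.8 kcal/mol above the complex of the two partners; C9-B4 is 2.36 Å long (bond order 0.13), C6-H4 is 2.34 Å long (0.00), B4-H4 is 1.20 Å long (0.93).

Where on the way does the transition state lie? The transition state comes at 41% of the stretch of the path in which the bonds change. And how high does it stand? The climb comes out as a 37.3 kcal/mol barrier above the complex of the two partners, in electronic energy at B3LYP-D3(BJ)/def2-SVP in the gas phase. Beside it stands a 36.5 kcal/mol barrier above the complex of the two partners, in electronic energy at ωB97M-V/def2-TZVP//B3LYP-D3(BJ)/def2-SVP in the gas phase. How far have C9-B4, C6-H4 and B4-H4 changed at that transition state? At the transition state the three forming and breaking bonds stand, on average, at 33% of their change in bond order; under 40% counts as early and over 60% as late, so it is early; the per cent of the stretch measures something else, the place on the way.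

On the product side of the saddle point we look at H4, at B4 and at C9 once again. 74% into the stretch of the path in which the bonds change, the electronic energy at B3LYP-D3(BJ)/def2-SVP in the gas phase stands at 3.1 kcal/mol above the complex of the two partners; C9-B4 is 1.54 Å long (bond order 0.91), C6-H4 is 1.12 Å long (0.80), B4-H4 is 1.72 Å long (0.11). At 74% of that stretch the path is not yet at its end: the energy there lies 51.8 kcal/mol above the minimum at the product end of the path. The calculation gives a reaction energy that comes to -48.7 kcal/mol between the minima at the two ends of the path, in electronic energy at B3LYP-D3(BJ)/def2-SVP in the gas phase.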